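The forecaster had before it only the two drawn molecules, the product, the list of bonds that change, and the shape of the transition state. It saw no energy, no length and no bond order from any calculation.

What do the drawings show? Partner A is `[CH:7]#[N+:4][O-:2]`, which bears O2, N4 and C7, and partner B is `[CH2:1]=[C:8](F)C(=O)OC`, which bears C1 and C8. In the product `COC(=O)[C@@:8]1(F)[CH2:1][CH:7]=[N:4][O:2]1` the atoms O2, N4, C7, C1 and C8 lie in a ring of five. C7-C1 forms and O2-C8 forms. C1 is a methylene end, while C8 carries the fluorine and the ester group.

How did the forecast go from there to the two lengths? The forecaster mistook the carbon end of the three-atom unit for its nucleophilic end, which in a nitrile oxide is the oxygen. It thought that the ester group pulls density away from the methylene end through conjugation. The carbon-carbon contact should therefore be the tighter one at the saddle point. The carbon-oxygen contact was expected to stay longer, since the forecaster, by the same mistake, judged oxygen the poorer nucleophile. The forecaster argued also that a carbon with two substituents, one of them fluorine, would resist becoming tetrahedral.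

How did it reach a barrier? The forecaster reasoned that the s-cis ester stays conjugated with the double bond and that this would bring the acceptor level of the alkene down. It thought that the small, unsubstituted partner would add readily. Counting from the preformed complex, the forecaster assumed that a good part of the entropy cost was already paid.

And the look of the saddle point? The forecaster expected a strongly exothermic ring closure, and it reasoned that the transition state should then come early on the path.

Now the geometry. The optimised saddle point, whose reacting atoms form a ring of five, has C7-C1 at 2.15 Å at the transition state. For this carbon-carbon contact, the forecast of 2.18 Å for C7-C1 is 0.03 Å longer than the calculated value and counts as a hit.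

The other contact is the one to the substituted carbon. Here the same structure shows O2-C8 at 2.48 Å. The forecast of 2.42 Å for O2-C8 is 0.06 Å shorter than the calculated value and counts as a hit.

How far have the two contacts become bonds? A convention is needed for that: bond orders are Wiberg bond orders in the IAO basis and charges are IAO charges, at B3LYP-D3(BJ)/def2-SVP. In these terms C7-C1 stands at 32% of its change in bond order at the transition state, and O2-C8 stands at 16% of its change in bond order. Over the pair, on average the two forming bonds stand at 24% of their change in bond order. On where the saddle point lies along the path, the blind forecast that the transition state would be early holds: this is an early transition state.

What remains is the height of the climb. One statement covers the energies: unless something else is named, an energy here is a free energy (low modes after Grimme, 1 M) at ωB97M-V/def2-TZVP on geometries from B3LYP-D3(BJ)/def2-SVP in the gas phase, and a barrier is counted from the complex of the two partners. The ring closure ends with a reaction energy of -43.4 kcal/mol in free energy (low modes after Grimme, 1 M) between the minima at the two ends of the path at ωB97M-V/def2-TZVP//B3LYP-D3(BJ)/def2-SVP in the gas phase. The calculation finds a 19.4 kcal/mol barrier in free energy (low modes after Grimme, 1 M) above the complex of the two partners at ωB97M-V/def2-TZVP//B3LYP-D3(BJ)/def2-SVP in the gas phase. Set against that number, the blind forecast of 14.0 kcal/mol for the barrier in free energy (low modes after Grimme, 1 M) above the complex of the two partners at ωB97M-V/def2-TZVP//B3LYP-D3(BJ)/def2-SVP in the gas phase lies 5.4 kcal/mol under the calculated value.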